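Notes to self on the aziridine hydrogen shift, `C#CC(=O)[C@@H]1[NH:8][CH2:7]1>>C#CC(=O)[C@@H]1[NH2+:8][CH-:7]1`. Start with what sits where in `C#CC(=O)[C@@H]1[NH:8][CH2:7]1`. The three-membered ring holds N8, C7 and a third carbon, the stereocentre. The ketone, with its alkyne behind it, hangs on that third carbon. C7 carries only hydrogens besides its ring bonds, and N8 carries one hydrogen. Two bonds change: C7-H7 breaks and N8-H7 forms. C7 and N8 are direct neighbours, so the reacting atoms H7, C7 and N8 make a ring of three atoms at the transition state. The product `C#CC(=O)[C@@H]1[NH2+:8][CH-:7]1` is drawn with a formal positive charge on N8 and a formal negative charge on C7; the ring bonds are drawn unchanged.

Now what one would expect from the drawing alone. The forecaster reasoned that the negative charge on C7 would get almost no delocalization, because the ketone and alkyne are attached to the other ring carbon. It expected the charge-separated product to lie well above the reactant, since nothing surrounds the molecule to stabilise the charges. The forecaster argued that moving a hydrogen between two directly bonded atoms would force poor angles on both changing bonds, and that the small ring could not relax to help. Both points should push the barrier up. The forecaster inferred that such a costly step would have a product-like transition state, with H7 largely off C7 and the bond to N8 still stretched. It therefore guessed that the loss of C7-H7 would run before the making of N8-H7. The forecaster pictured the whole motion as a single sweep of H7 across the ring bond.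

Conventions before any numbers: what follows is electronic energy at B3LYP-D3(BJ)/def2-SVP in the gas phase wherever nothing else is named, with each barrier counted from the minimum at the reactant end of the path. Also, charges are IAO charges and bond orders are Wiberg bond orders in the IAO basis.

Walking the path from the reactant end, the place to stop is the top, where H7 bridges the two ring atoms. What do the two bonds to H7 look like there? The calculation gives this answer: 52% into the stretch of the path in which the bonds change, the electronic energy at B3LYP-D3(BJ)/def2-SVP in the gas phase stands at 69.6 kcal/mol above the minimum at the reactant end of the path; N8-H7 is 1.18 Å long (bond order 0.52), C7-H7 is 1.38 Å long (0.38). For the height of the step the calculation gives a barrier of 69.6 kcal/mol in electronic energy above the minimum at the reactant end of the path at B3LYP-D3(BJ)/def2-SVP in the gas phase. A single point on the same geometry gives a barrier of 68.7 kcal/mol in electronic energy above the minimum at the reactant end of the path at ωB97M-V/def2-TZVP//B3LYP-D3(BJ)/def2-SVP in the gas phase. On the height, the blind forecast of 60.0 kcal/mol for the barrier in electronic energy above the minimum at the reactant end of the path at B3LYP-D3(BJ)/def2-SVP in the gas phase came out 9.6 kcal/mol too low.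

Where does the top lie relative to the bond changes? According to the calculation, the transition state comes at 52% of the stretch of the path in which the bonds change. On its position, the blind forecast that the transition state would be late does not hold: judged by how far the bond changes have come, the transition state is central.

Next question: do the two bonds go in a sequence? The midpoints are what to check. The calculation finds that C7-H7 is half changed at 45% of the stretch of the path in which the bonds change, and that N8-H7 is half changed at 47% of that stretch. On the sequence, the blind forecast that C7-H7 would change before N8-H7 along the path stays open: the calculation does not settle it.

Then look near the product end, to see where H7 sits once it is on the nitrogen side and what the energy is there. By the calculation, 95% into the stretch of the path in which the bonds change, the electronic energy at B3LYP-D3(BJ)/def2-SVP in the gas phase stands at 64.3 kcal/mol above the minimum at the reactant end of the path; N8-H7 is 1.04 Å long (bond order 0.82), C7-H7 is 1.84 Å long (0.06).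

Last item, the shape of the path: the blind forecast that the path would run in one stage holds: along the path the bonds change in one stage.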